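`COC(=O)CC[C@@:9]1([O:4]C)[N:3]=[N:8]1`

Which bonds have to be made and which have to be broken at C9, N3 and N8 in `COC(=O)CC[C@@:9]1([O:4]C)[N:3]=[N:8]1>>COC(=O)CC[C:9][O:4]C.[N:3]#[N:8]`?

As drawn, from left to right, this step is a loss of dinitrogen from a diazirine to a carbene.

C9-N3 and C9-N8 are the two bonds that break, and the drawing shows no bond forming between atoms that were unconnected on the left. The left side is a single molecule, `COC(=O)CC[C:9]1([O:4]C)[N:3]=[N:8]1`, built on a three-membered ring of one carbon and two nitrogens. C9 is the ring carbon and N3 and N8 are the ring nitrogens, with N3-N8 drawn as a double bond. Besides its two bonds to nitrogen, C9 bears two substituents: a methoxy group, attached through O4, and a chain of two methylene groups that ends in a methyl ester. C9 carries no hydrogen on either side of the arrow, and every atom on both sides is drawn without a formal charge. The right side holds two molecules. One is dinitrogen, `[N:3]#[N:8]`, made of N3 and N8 alone, with N3-N8 drawn as a triple bond. The other is the carbene `C[O:4][C:9]CCC(=O)OC`, where C9 is drawn with two bonds, one to O4 and one to the chain.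

Energies, geometries and harmonic frequencies alike come from B3LYP-D3(BJ)/def2-SVP, gas phase; for both reaction energies the reactant side's energy is taken off the product side's: a difference between the separate, relaxed molecules of the two sides; the class is one in which one molecule becomes two. The electronic reaction energy of this step, -1.8 kcal/mol, becomes -5.6 kcal/mol with zero-point energy: the correction amounts to -3.8 kcal/mol. Every vibration keeps some energy even at absolute zero, its zero-point energy; two molecules made from one have fewer vibrations together than the one had. Class aside, over 8,144 computed steps in which one molecule becomes two, none larger than 24 non-hydrogen atoms, the corrections centre on a median of -3.8 kcal/mol, with four in five between -5.0 kcal/mol and -2.4 kcal/mol; for any such step of a class not counted here: take 3.8 kcal/mol off its electronic reaction energy; margin 1.4 kcal/mol. The 107 steps counted for this class have their median correction at -4.1 kcal/mol, and four in five of the corrections lie between -4.4 kcal/mol and -3.2 kcal/mol; this step's own correction lies inside that range. To estimate the reaction energy with zero-point energy of a further step of this class, take 4.1 kcal/mol off its electronic reaction energy and allow 0.9 kcal/mol, as far as that range reaches from the median; neither margin says how accurate a reaction energy is at this level: each measures the spread of the correction. For this step the coarser estimate, -5.6 kcal/mol, meets the computed value to the tenth. By the class's median, -1.8 kcal/mol less 4.1 kcal/mol, the estimate for this step is -5.9 kcal/mol: a gap of 0.3 kcal/mol to the computed -5.6 kcal/mol, inside the class's margin of 0.9 kcal/mol; the nearer estimate is the coarser one. On the same geometries the more reliable ωB97M-V/def2-TZVP gives this step an electronic reaction energy of -8.5 kcal/mol.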